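Notes to self, beginning with the drawing: `C[c:2]1[n:4][n:1][c:3](-c2ccc(C(=O)Nc3ccn(C/C=C/CO)c(=O)n3)cc2)[n:6][n:10]1.C1C[C@@H]2C[C@H]1[CH:7]=[CH:8]2>>C[C@@:2]12[N:4]=[N:1][C@@:3](c3ccc(C(=O)Nc4ccn(C/C=C/CO)c(=O)n4)cc3)([N:6]=[N:10]1)[C@@H:7]1[C@H]3CC[C@H](C3)[C@H:8]21`. The left-hand molecule is the substrate, with a six-membered ring of C2, N4, N1, C3, N6 and N10. C2 carries a methyl group. C3 carries a benzene ring with an amide at its para position. The norbornene brings its ring double bond, C7-C8. In the product, C3-C7 forms and C2-C8 forms. C7-C8 falls to a single bond. N4-N1 rises to a double bond, and so does N6-N10. C2-N4, C2-N10, N1-C3 and C3-N6 each drop to a single bond.

As drawn, the step is a cycloaddition of an alkene to a tetrazine, as far as the bicycle that still holds nitrogen.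

The forecaster had the drawings, the bonds that change, the method and the questions, but no number. The forecaster reasoned that the four ring nitrogens would give the tetrazine a very low-lying acceptor orbital. It reasoned that the aryl group, with its electron-withdrawing amide, should lower that orbital a little further. The forecaster expected the alkene of the norbornene to need little distortion, since it pictured that alkene as pyramidalised in advance. The forecaster argued that the methyl group at C2 should raise the barrier slightly against the parent ring, and it thought the aryl group at C3 would offset this. The forecaster also reasoned that the partners would gain dispersion contact at the transition state.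

The forecaster expected an early transition state for so reactive a tetrazine. Unsymmetrical substitution should bring mild asynchronicity. The forecaster reasoned that the methyl-bearing C2 would be less hindered, and it argued that the aryl-bearing C3 would give up conjugation with its ring as that carbon pyramidalises. The forecaster concluded that C2-C8 should be the shorter of the forming bonds, and it thought the electron withdrawal of the aryl group would keep the difference small.

A neural network potential named OrbMol v2 gave the energies and geometries. The potential stands in for ωB97M-V/def2-TZVPD. Energies and geometries both carry a correction from a small network taught on similar steps at the potential's target DFT level. Values are gas-phase electronic energy, measured from the isolated molecules.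

The calculation gives an 8.1 kcal/mol barrier. The blind forecast of 8.0 kcal/mol for the barrier was 0.1 kcal/mol too low. Between the two sides of the drawing stands an energy of reaction of -29.2 kcal/mol, between the separate, relaxed molecules of both sides. The path started from a single initial conformer.

Now the bonds at the transition state. GFN2-xTB gave the Wiberg bond orders and the charges. Charge has moved between the partners: the norbornene has given up electron density at the transition state, and the substrate has taken up electron density at the transition state. The new carbon-carbon contacts carry C3-C7 with a bond order of 0.26 at the transition state and C2-C8 with a bond order of 0.30. The alkene of the norbornene shows C7-C8 with a bond order of 1.52. Around the aryl-bearing carbon the ring has N1-C3 with a bond order of 1.26 and C3-N6 with a bond order of 1.22. Around the methyl-bearing carbon it has C2-N4 with a bond order of 1.25 and C2-N10 with a bond order of 1.22. The nitrogen pairs come in with N4-N1 with a bond order of 1.51 and N6-N10 with a bond order of 1.56.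

For scale, the product structure has C3-C7 measuring 1.56 Å at the product end and C2-C8 at 1.55 Å at the path's product end.

On the distances, the computed saddle point has C3-C7 measuring 2.21 Å at the saddle. The guess of 2.26 Å for C3-C7 came out 0.05 Å too long. The methyl-bearing carbon's new contact comes out as C2-C8 at 2.14 Å at the saddle. The forecast of 2.21 Å for C2-C8 was 0.07 Å too long.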